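`[H]/N=[CH:8]/[C:3](C)(C)[N:9]=[O:4]`

What has to happen to the skeleton before any energy is worth asking for? C8-N9 forms and C3-C8 breaks. The reaction as drawn is `[H]/N=[CH:8]/[C:3](C)(C)[N:9]=[O:4]>>[H]/N=[CH:8]/[N+:9]([O-:4])=[C:3](C)C`.

In the reactant `[H]/N=[CH:8]/[C:3](C)(C)[N:9]=[O:4]` the carbon C3 bears two methyl groups, the imine carbon C8 and the nitroso nitrogen N9, which is doubly bonded to O4. In the product `[H]/N=[CH:8]/[N+:9]([O-:4])=[C:3](C)C` the imine carbon C8 sits on N9, and N9 bears a formal positive charge while O4 bears a formal negative one. C3-N9 rises to a double bond, and N9-O4 drops to a single bond. The imine group thus moves from C3 to the neighbouring N9, and C3 keeps its two methyl groups throughout. At the saddle point C3, C8 and N9 make up a ring of three atoms, and O4 stands outside it, joined to N9.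

The structures say which atoms move. They say nothing about the price. How high is the barrier for this shift of C8, and what does the answer depend on? A careful reader first has to know what kind of number is on offer and where the geometries come from. The convention is this: what follows is electronic energy at B3LYP-D3(BJ)/def2-SVP in the gas phase wherever nothing else is named, with each barrier counted from the minimum at the reactant end of the path.

With that settled, the climb to the saddle point comes out as a barrier in electronic energy above the minimum at the reactant end of the path at B3LYP-D3(BJ)/def2-SVP in the gas phase that comes to 37.6 kcal/mol. Where does the path end relative to its start? The product side is reached with a -8.5 kcal/mol reaction energy in electronic energy between the minima at the two ends of the path at B3LYP-D3(BJ)/def2-SVP in the gas phase.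

One number at one level is a thin basis. What does the dispersion term alone contribute here? A single point with that term left out yields a barrier in electronic energy above the minimum at the reactant end of the path at B3LYP/def2-SVP//B3LYP-D3(BJ)/def2-SVP in the gas phase that comes to 36.8 kcal/mol. At B3LYP-D3(BJ)/def2-SVP, in electronic energy, the D3(BJ) dispersion term moves the barrier, counted from the minimum at the reactant end of the path, by 0.8 kcal/mol, which counts as about the same. For the same single points the calculation has a -9.2 kcal/mol reaction energy in electronic energy between the minima at the two ends of the path at B3LYP/def2-SVP//B3LYP-D3(BJ)/def2-SVP in the gas phase.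

What does the next level in line say of the same saddle point and minima? The answer is a barrier in electronic energy above the minimum at the reactant end of the path at M06-2X/def2-TZVP//B3LYP-D3(BJ)/def2-SVP in the gas phase that comes to 40.0 kcal/mol. Going from B3LYP-D3(BJ)/def2-SVP to M06-2X/def2-TZVP//B3LYP-D3(BJ)/def2-SVP, in electronic energy in the gas phase, raises the barrier, counted from the minimum at the reactant end of the path, by 2.4 kcal/mol. Alongside it stands a -5.4 kcal/mol reaction energy in electronic energy between the minima at the two ends of the path at M06-2X/def2-TZVP//B3LYP-D3(BJ)/def2-SVP in the gas phase.

One level remains to be asked. Here the computed climb is a barrier in electronic energy above the minimum at the reactant end of the path at ωB97M-V/def2-TZVP//B3LYP-D3(BJ)/def2-SVP in the gas phase that comes to 41.5 kcal/mol, and the ends of the path are separated by a -3.4 kcal/mol reaction energy in electronic energy between the minima at the two ends of the path at ωB97M-V/def2-TZVP//B3LYP-D3(BJ)/def2-SVP in the gas phase. Going from B3LYP-D3(BJ)/def2-SVP to ωB97M-V/def2-TZVP//B3LYP-D3(BJ)/def2-SVP, in electronic energy in the gas phase, raises the barrier, counted from the minimum at the reactant end of the path, by 3.9 kcal/mol.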